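Study notes, starting at the reactant end of the path, with every bond still as drawn on the left: `CC(=O)[N-:5][N+:8](C)=[CH2:7].Fc1ccc([C:3]#[CH:9])cc1>>CC(=O)[N:5]1[N:8](C)[CH2:7][C:3](c2ccc(F)cc2)=[CH:9]1`

The step drawn here, read from left to right, is a 1,3-dipolar cycloaddition of an azomethine imine to an alkyne.

Reading the left side properly. In `[CH2:7]=[N+:8](C)[N-:5]C(C)=O` an acetyl group is attached to N5, N5 is bonded to N8, and N8 carries a methyl group and a double bond to the methylene carbon C7. The formal charges are minus on N5 and plus on N8. In `[CH:9]#[C:3]c1ccc(F)cc1` the triple bond runs between C3 and C9: C3 bears the fluorophenyl ring, and C9 is the terminal carbon with its hydrogen.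

Now the right side. The drawn molecule `CC(=O)[N:5]1[CH:9]=[C:3](c2ccc(F)cc2)[CH2:7][N:8]1C` has a five-membered ring and no formal charges. Going round that ring from N5, the atoms are N8, C7, C3 and C9, and then N5 again. Two bonds form, and the drawing is clear about the pairing: C7-C3 is one new bond, N5-C9 the other. C7-N8 drops to a single bond. C3-C9 goes from triple to double as drawn. The acetyl group stays on N5, the methyl group on N8, and the fluorophenyl ring on C3.

Still open, and the drawing can't answer this: how high the path climbs, where its top lies, and how much of the bond change has happened by then.

Two conventions for these notes. For the bonds, bond orders are Wiberg bond orders in the IAO basis. For the energies, barriers are counted from the complex of the two partners; unless something else is named they are given in electronic energy, in the gas phase, at B3LYP-D3(BJ)/def2-SVP.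

Along the path, keep an eye on two pairs of atoms, C7 with C3 and N5 with C9. At 25% of the stretch of the path in which the bonds change the electronic energy at B3LYP-D3(BJ)/def2-SVP in the gas phase is 9.3 kcal/mol above the complex of the two partners, with C7-C3 at 2.52 Å (bond order 0.14), N5-C9 at 2.28 Å (0.19).

Where does the transition state lie? The transition state comes at 37% of the stretch of the path in which the bonds change.

How high is it? The climb to that saddle point comes out as a barrier of 10.5 kcal/mol in electronic energy above the complex of the two partners at B3LYP-D3(BJ)/def2-SVP in the gas phase. Beside it stands a barrier of 14.2 kcal/mol in electronic energy above the complex of the two partners at ωB97M-V/def2-TZVP//B3LYP-D3(BJ)/def2-SVP in the gas phase.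

How much of the bond making has happened at the transition state? The two forming bonds have made 26% of their change in bond order at the transition state, on average: by that measure (under 40% early, over 60% late) it is early; where it lies on the way, in per cent of the stretch, is another measure.

The path has a single stage.

Back to the same two pairs of atoms, C7 with C3 and N5 with C9, now on the descent. At 73% of the stretch of the path in which the bonds change the electronic energy at B3LYP-D3(BJ)/def2-SVP in the gas phase is 13.9 kcal/mol below the complex of the two partners, with C7-C3 at 1.79 Å (bond order 0.79), N5-C9 at 1.78 Å (0.79).

At 73% of that stretch the path is not yet at its end: the energy there lies 47.4 kcal/mol above the minimum at the product end of the path.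

The calculation gives a reaction energy of -61.3 kcal/mol in electronic energy between the minima at the two ends of the path at B3LYP-D3(BJ)/def2-SVP in the gas phase.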